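In `C[C@@H:7]1[CH2:5][C:1](CC#N)=[N:3]1>>C/[CH:7]=[N:3]/[C:1](CC#N)=[CH2:5]`, C5-C7 breaks, C5-C1 rises to a double bond, N3-C7 rises to a double bond and C1-N3 drops to a single bond. No bond forms as drawn. As drawn, from left to right, this step is a four-electron ring opening of a 1-azetine.

The reactant is a four-membered ring. The methyl group stands on C7 and the cyanomethyl group on C1. The product is an open chain in which N3 links C7 and C1, with C5 as a methylene end. Which number is "the barrier" of the saddle point between these two structures? How high does it stand in each kind of energy, and how far does it move with the level of theory and with the medium?

The level is ωB97M-V/def2-TZVP//B3LYP-D3(BJ)/def2-SVP in the gas phase and the energies are given in electronic energy, unless something else is named; a barrier is counted from the reactant at its lowest located minimum. For the climb to the saddle point, the calculation finds a 34.9 kcal/mol barrier in electronic energy above the reactant at its lowest located minimum at ωB97M-V/def2-TZVP//B3LYP-D3(BJ)/def2-SVP in the gas phase. Zero-point energy comes in next, and the step has a 32.8 kcal/mol barrier in electronic energy with zero-point energy above the reactant at its lowest located minimum at ωB97M-V/def2-TZVP//B3LYP-D3(BJ)/def2-SVP in the gas phase. The enthalpy picture is a 33.0 kcal/mol barrier in enthalpy above the reactant at its lowest located minimum at ωB97M-V/def2-TZVP//B3LYP-D3(BJ)/def2-SVP in the gas phase. Free energy brings a 32.4 kcal/mol barrier in free energy (harmonic, 1 atm) above the reactant at its lowest located minimum at ωB97M-V/def2-TZVP//B3LYP-D3(BJ)/def2-SVP in the gas phase. With the standard state changed, the step has a 32.4 kcal/mol barrier in free energy (harmonic, 1 M) above the reactant at its lowest located minimum at ωB97M-V/def2-TZVP//B3LYP-D3(BJ)/def2-SVP in the gas phase.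

The treatment of low modes after Grimme gives each vibration an entropy between that of a harmonic oscillator and that of a free rotor, the closer to the rotor the softer the vibration, while zero-point energy and enthalpy stay harmonic. Under this treatment the step has a 32.5 kcal/mol barrier in free energy (low modes after Grimme, 1 atm) above the reactant at its lowest located minimum at ωB97M-V/def2-TZVP//B3LYP-D3(BJ)/def2-SVP in the gas phase. The change of standard state then brings a 32.5 kcal/mol barrier in free energy (low modes after Grimme, 1 M) above the reactant at its lowest located minimum at ωB97M-V/def2-TZVP//B3LYP-D3(BJ)/def2-SVP in the gas phase.

The geometries can also stay as they are while the level of theory changes. On the geometries optimised at B3LYP-D3(BJ)/def2-SVP, the saddle point's and those of the minima on both sides, the barrier in electronic energy above the reactant at its lowest located minimum in the gas phase comes to 32.1 kcal/mol at B3LYP-D3(BJ)/def2-SVP, 33.2 kcal/mol at B3LYP/6-31G(d), 30.7 kcal/mol at B3LYP-D3(BJ)/def2-TZVP, 36.0 kcal/mol at ωB97X-D/def2-TZVP and 34.9 kcal/mol at ωB97M-V/def2-TZVP. Taking the level of the geometries as the reference, going from B3LYP-D3(BJ)/def2-SVP to B3LYP-D3(BJ)/def2-TZVP//B3LYP-D3(BJ)/def2-SVP, in electronic energy in the gas phase, lowers the barrier, counted from the reactant at its lowest located minimum, by 1.4 kcal/mol. From the same reference, going from B3LYP-D3(BJ)/def2-SVP to ωB97X-D/def2-TZVP//B3LYP-D3(BJ)/def2-SVP, in electronic energy in the gas phase, raises the barrier, counted from the reactant at its lowest located minimum, by 3.8 kcal/mol.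

The continuum media come last. For acetonitrile, going from the gas phase to a conductor-like polarizable continuum model of acetonitrile at B3LYP-D3(BJ)/def2-SVP, in electronic energy, moves the barrier, counted from the reactant at its lowest located minimum, by 0.0 kcal/mol, which counts as about the same, and going from the gas phase to the SMD (solvation model based on density) continuum model of acetonitrile at B3LYP-D3(BJ)/def2-SVP, in electronic energy, moves the barrier, counted from the reactant at its lowest located minimum, by 0.9 kcal/mol, which counts as about the same. For toluene, going from the gas phase to a conductor-like polarizable continuum model of toluene at B3LYP-D3(BJ)/def2-SVP, in electronic energy, moves the barrier, counted from the reactant at its lowest located minimum, by 0.0 kcal/mol, which counts as about the same, and going from the gas phase to the SMD (solvation model based on density) continuum model of toluene at B3LYP-D3(BJ)/def2-SVP, in electronic energy, moves the barrier, counted from the reactant at its lowest located minimum, by 0.7 kcal/mol, which counts as about the same.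

Where does the step lead? The opening has a -7.5 kcal/mol reaction energy in electronic energy between the minima at the two ends of the path at B3LYP-D3(BJ)/def2-SVP in the gas phase. It also has a -3.7 kcal/mol reaction energy in electronic energy between the minima at the two ends of the path at ωB97M-V/def2-TZVP//B3LYP-D3(BJ)/def2-SVP in the gas phase.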